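`CC(=O)[C:6](C)=[N+:9]=[N-:5].C[C:3]#[C:8]Br`

Start with the ring in which the bonds change: at the saddle point the reacting atoms C6, N9, N5, C8 and C3 form a ring of five atoms. Read the reaction as drawn: `CC(=O)[C:6](C)=[N+:9]=[N-:5].C[C:3]#[C:8]Br>>CC(=O)[C@@:6]1(C)[N:9]=[N:5][C:8](Br)=[C:3]1C`.

What do you have on the left? The diazo ketone `CC(=O)[C:6](C)=[N+:9]=[N-:5]` has a carbon, C6, that bears a methyl group and an acetyl group. C6 is double-bonded to N9, which carries the formal plus charge, and N9 is double-bonded to the terminal N5, which carries the formal minus charge. The other partner, `C[C:3]#[C:8]Br`, is a bromoalkyne: a triple bond joins C3, which bears a methyl group, to C8, which bears the bromine.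

Which ends meet? You can read that off the labels of the product, `CC(=O)[C@@:6]1(C)[N:9]=[N:5][C:8](Br)=[C:3]1C`: C6 is bonded to C3, and N5 is bonded to C8. So two bonds form, C6-C3 and N5-C8, and no bond breaks as drawn.

What becomes of the old bonds? C6-N9 drops to a single bond, and C3-C8 drops to a double bond. N9-N5 is drawn double on both sides of the arrow, and the formal charges on N9 and N5 are gone from the product. The product as drawn holds a five-membered ring in which C6 is the one saturated atom, with four single bonds: to the methyl group, to the acetyl group, to N9 and to C3. The bromine stays on C8 and the methyl group stays on C3. The acetyl group keeps its carbon-oxygen double bond on both sides. At the saddle point the acetyl group's carbonyl is s-trans to the reacting C6-N9 double bond.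

How high is the barrier to all this?

Energies are electronic, at B3LYP-D3(BJ)/def2-SVP; the barrier is counted from the complex of the two partners; each number in a solvent rests on single points at the gas-phase geometries and is set against the gas phase; 0.5 kcal/mol or less counts as about the same.

For this step the calculation gives a barrier of 22.1 kcal/mol in the gas phase.

Acetonitrile leaves the barrier unchanged to the tenth of a kcal/mol in the conductor-like model and lowers it by 1.0 kcal/mol in SMD: the first counts as about the same as in the gas phase.

Toluene leaves the barrier unchanged to the tenth of a kcal/mol in the conductor-like model and lowers it by 0.8 kcal/mol in SMD: the first counts as about the same as in the gas phase.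

In the conductor-like model the barrier comes out about the same in acetonitrile and in toluene: 0.0 kcal/mol apart.

By charge is meant the IAO charge.

The labelled atoms are C6, the two nitrogens N9 and N5, and the alkyne carbons C3 and C8; at them the bonds C6-C3 and N5-C8 form, C6-N9 drops to a single bond and C3-C8 drops to a double bond.

At the transition state the labelled atoms bear 0.19 e less charge, signs aside, than at the reactant end of the path.

Take 100 steps computed alike whose labelled atoms bear over 0.10 e less charge, signs aside, at the transition state: acetonitrile in the conductor-like model lowers the barrier in 31 of them, leaves it about the same in 36 and raises it in 33; this step is among the 36 with about the same barrier; in SMD acetonitrile lowers this step's barrier.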